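The forecaster thought first of a four-centre fragmentation. It pictured the two methylene carbons being squeezed out as ethylene while the two carbonyl carbons bond to each other. To the forecaster, the four reacting carbons would sit in a small ring at the saddle point. The forecaster reasoned that nothing in that ring could relay electron density from one side to the other, so the electronic cost should be steep and the barrier should stand beyond that of ordinary fragmentations. The forecaster judged that the oxygen atoms on the two carbonyl carbons would give no help to the forming bond. On the geometry, it reasoned that both breaking bonds would be clearly stretched, and that the bond to the peroxyacid carbon would be the longer of the two because that carbon should let go of its methylene more readily. The forecaster concluded that the transition state would be central.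

Now the structures themselves. The reactant is `O=[C:4](O)[CH2:8][CH2:9][C:1](=O)OO`, a chain of four carbons with an acid group at one end and a peroxyacid group at the other. C4 is the acid carbon and is bonded to C8. C1 is the peroxyacid carbon and is bonded to C9. The products are `[CH2:8]=[CH2:9]` and `O=[C:4](O)[C:1](=O)OO`. Setting the two sides next to each other, C8-C4 breaks, C9-C1 breaks, C1-C4 forms as a new bond between the two carbonyl carbons, and C9-C8 rises to a double bond. The reacting atoms form a ring of four atoms at the transition state.

What does that ring look like? The calculated geometry shows 1.85 Å for C1-C4 and 1.70 Å for C9-C1 and 2.25 Å for C8-C4 at the transition state. The two breaking bonds can be set side by side: C8-C4 at the transition state, 2.25 Å, is longer than C9-C1, 1.70 Å. For a look at the electrons as well as the distances, a convention is needed: by bond order is meant the Wiberg bond order in the IAO basis, by charge the IAO charge, at B3LYP-D3(BJ)/def2-SVP on the data set's geometries. On the two breaking bonds the calculation says that the bond order of C8-C4 at the transition state, 0.19, is smaller than that of C9-C1, 0.65. The new bond appears as C1-C4 with a bond order of 0.52 at the transition state, and the ethylene bond as C9-C8 with a bond order of 1.24. Expressed as shares of the whole change, C8-C4 has made 80% of its change in bond order, and C9-C1 has made 33% of its change in bond order. For the bond between the carbonyl carbons, C1-C4 has made 60% of its change in bond order. Averaged over the ring, the three forming and breaking bonds have made 58% of their change in bond order on average. The charges on the methylene carbons come out as -0.30 e on C9 and -0.09 e on C8.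

Next comes the question of how high this saddle point stands. On the convention: what follows is electronic energy at B3LYP-D3/TZVP in the gas phase wherever nothing else is named, with each barrier counted from the reactant as the data set optimised it on its own. The energies are the RGD1 data set's own, at B3LYP-D3/TZVP; the set assigned the saddle point to this reaction with a trained classifier and reports no path followed from it at a DFT level; bond orders and charges are ours, at B3LYP-D3(BJ)/def2-SVP on the data set's geometries. The calculation gives a barrier in electronic energy at B3LYP-D3/TZVP in the gas phase (above the reactant as the data set optimised it on its own) that comes to 112.7 kcal/mol. For the balance between the two sides it gives a reaction energy in electronic energy at B3LYP-D3/TZVP in the gas phase (between the molecules of the two sides, each as the data set optimised it on its own) that comes to 40.7 kcal/mol. For the back reaction, ethylene inserting between the two carbonyl carbons, it gives a reverse barrier in electronic energy at B3LYP-D3/TZVP in the gas phase (above the separate products, each as the data set optimised it on its own) that comes to 71.9 kcal/mol.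

That leaves the verdicts, item by item. On the height of the barrier: the blind forecast of 75.0 kcal/mol for the barrier in electronic energy at B3LYP-D3/TZVP in the gas phase (above the reactant as the data set optimised it on its own) came out 37.7 kcal/mol too low. On the bond to the peroxyacid carbon: the blind forecast of 2.22 Å for C9-C1 at the transition state came out 0.52 Å too long. On the bond to the acid carbon: the forecast of 2.15 Å for C8-C4 came out 0.10 Å too short, which counts as a hit. On the position of the saddle point: the blind forecast that the transition state would be central holds: the saddle point is central.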